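`CC[C:6](C)=[N+:1]=[N-:8].C[C:2]#[C:7]Br`

Which bonds change in this step, and what barrier does the step have in two kinds of calculation? An ethyl group and a methyl group sit on C6 of the diazo compound `CC[C:6](C)=[N+:1]=[N-:8]`, and C6 carries no hydrogen. C6 is doubly bonded to N1, which bears the positive formal charge, and N1 is doubly bonded to the terminal N8, which bears the negative formal charge. In the alkyne `C[C:2]#[C:7]Br`, a methyl group sits on C2 and a bromine atom on C7, and these two carbon atoms share the triple bond. The product as drawn is `CC[C@@:6]1(C)[N:1]=[N:8][C:2](C)=[C:7]1Br`. The step drawn here, read from left to right, is a 1,3-dipolar cycloaddition of a diazo compound to an alkyne.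

Two bonds form, C6-C7 and N8-C2. The three-atom unit of C6, N1 and N8 therefore attaches by its two ends to the two carbon atoms of the triple bond. The carbon that bears the ethyl and methyl groups joins the carbon that bears bromine, and the terminal nitrogen joins the carbon that bears the methyl group. The C6-N1 double bond drops to a single bond. The C7-C2 triple bond drops to a double bond. The two nitrogen atoms are drawn with a double bond between them on both sides of the arrow. The product contains a new five-membered ring and carries no formal charges. C6 now bears four different groups and is a stereocentre as drawn, with ethyl, methyl, N1 and C7 around it.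

Barriers from the separated molecules, in electronic energy, in the gas phase, on geometries optimised at B3LYP-D3(BJ)/def2-SVP. At B3LYP-D3(BJ)/def2-SVP this step's barrier is 6.4 kcal/mol, at B3LYP-D3(BJ)/def2-TZVP 8.5 kcal/mol: a move by +2.1 kcal/mol. That move has a median of +2.8 kcal/mol in its class (226 steps computed alike) and runs from +1.8 kcal/mol to +4.6 kcal/mol in eight of ten: this step lies inside that span. Add the class's median to a barrier at B3LYP-D3(BJ)/def2-SVP: in eight of ten or more of these steps the sum lay within 1.8 kcal/mol of the barrier at B3LYP-D3(BJ)/def2-TZVP; on a next step of the class allow for as much. For this step the sum is 9.2 kcal/mol and the barrier at B3LYP-D3(BJ)/def2-TZVP 8.5 kcal/mol: 0.7 kcal/mol apart, within the allowance.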